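`COC(=O)[N-:8]/[N+:3](C)=[N:7]/C.c1cc([C:4]#[CH:6])co1>>COC(=O)[N:8]1[N:3](C)[N:7](C)[CH:6]=[C:4]1c1ccoc1`

`COC(=O)[N-:8]/[N+:3](C)=[N:7]/C.COC[C:4]#[CH:6]>>COC[C:4]1=[CH:6][N:7](C)[N:3](C)[N:8]1C(=O)OC`

The two reactions shown share their class: either one, taken from left to right as drawn, is a 1,3-dipolar cycloaddition of an azimine to an alkyne.

Single change between the two: the group on C4, a furan ring in the 3-furyl member and an ether chain in the methoxymethyl member. Left-hand side of each: two molecules. One is the azimine, shared by both members: a chain N7, N3, N8, with a methyl on N7, a methyl on N3, a methoxycarbonyl group on N8, a formal plus on N3 and a formal minus on N8. The other is the terminal alkyne, C4 triple-bonded to C6, with hydrogen on C6 and the varied group on C4. Right-hand side of each: one molecule, a five-membered ring of N8, N3, N7, C6 and C4. New on the right: N7-C6 and N8-C4, so two bonds form and the ring closes. N7-N3 drops to a single bond. C6-C4, a triple bond on the left, is a double bond on the right. The formal charges on N3 and N8 are gone. The varied group stands on C4 on both sides, so directly on an atom whose bonds change. In the 3-furyl member a carbon of the furan ring is bonded to C4, and the ring oxygen is two bonds from that carbon. In the methoxymethyl member a methylene carbon is bonded to C4, with the ether oxygen next along and its methyl beyond that.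

The structures of reactants and products were optimised once, at B3LYP-D3(BJ)/def2-SVP, and their harmonic frequencies come from that level too; reaction energies are ranked with their signs, the more negative being the lower, and not ranked at 1.0 kcal/mol or less apart; either member's reaction energy is a difference between the separate, relaxed molecules of the two sides: right-hand side less left-hand side; the reaction energies compared come from the single level B3LYP-D3(BJ)/def2-SVP, for the gas phase; in the zero-point-corrected energy each molecule's electronic energy is raised by the zero-point energy of its harmonic vibrations. In electronic energy, -63.3 kcal/mol is computed as the reaction energy of the 3-furyl member, -66.3 kcal/mol as that of the methoxymethyl member; the two differ by 3.0 kcal/mol, with the methoxymethyl member the lower. The 3-furyl member has a reaction energy of -59.3 kcal/mol in the zero-point-corrected energy, the methoxymethyl member one of -62.3 kcal/mol; the two differ by 3.0 kcal/mol, with the methoxymethyl member the lower. The methoxymethyl member's reaction energy less the 3-furyl member's equals the energy of an exchange on paper, in which the methoxymethyl member's reaction runs forwards and the 3-furyl member's backwards. From electronic energy to the zero-point-corrected energy, +4.0 kcal/mol is the shift of the 3-furyl member's reaction energy and +4.0 kcal/mol that of the methoxymethyl member's; the difference is -3.0 kcal/mol both times: unchanged to the tenth. For 570 pairs from 377 reactions of the class, this change of the kind of energy shifts a reaction energy by 4.0 kcal/mol and the difference within a pair by 0.2 kcal/mol, median sizes; in eight pairs out of ten the difference changes by at most 0.4 kcal/mol; a lower member can be named in electronic energy in 447 pairs: in the zero-point-corrected energy the same member is lower in 431, the other in none, and the call is too close in 16; this pair was itself counted. On a further pair from this class, take the difference in the zero-point-corrected energy to be its value in electronic energy: within 0.4 kcal/mol of that value eight times out of ten; the lower member stays the lower in 431 of 447 pairs that can be ranked; for a single reaction energy the median shift is 4.0 kcal/mol, two times the difference's 0.2 kcal/mol or more; whether the harmonic treatment is right in itself, these counts do not say. The rule holds exactly here: the difference is the same to the tenth at both settings; in electronic energy as in the zero-point-corrected energy, the lower reaction energy belongs to the methoxymethyl member.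

How often such an estimate holds was counted on some computed cases of the class; for further cases it may hold less often.

With the geometries unchanged, a better level, ωB97M-V/def2-TZVP, gives electronic reaction energies of -61.6 kcal/mol for the 3-furyl member and -64.2 kcal/mol for the methoxymethyl member.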